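I look at the reactant as drawn, `C[C:2]1(C)[CH2:8][N:4](c2cccc([N+](=O)[O-])c2)[C:9]1=O`. C2 is a quaternary carbon with two methyl groups on it. It is bonded to C8 and to C9. C8 is a methylene carbon, and its other ring neighbour is N4. C9 is a carbonyl carbon, bonded to C2 and to N4. N4 carries the aryl ring, and that ring holds a nitro group meta to N4. C2, C8, N4 and C9 make a four-membered ring.

Now the right-hand side. I find `C[C:2](C)=[CH2:8]` and `O=[N+]([O-])c1cccc([N:4]=[C:9]=O)c1`. One molecule has become two. I compare the two sides bond by bond. C2-C9 breaks. C8-N4 breaks. C2-C8 rises to a double bond, and that is the alkene. N4-C9 rises to a double bond, and that is the isocyanate. The two methyl groups stay on C2. The aryl ring stays on N4, with its nitro group as drawn.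

The step drawn here, read from left to right, is a [2+2] cycloreversion of a beta-lactam to an alkene and an isocyanate.

The energies are still open. How high is the saddle point above the reactant? What does a change of level do to that number? And what separates the two sides of the step?

I need the ground for these numbers. The saddle point and the minima on both sides were optimised at B3LYP-D3(BJ)/def2-SVP. Every other level here is a single point on those geometries. Unless something else is named, barriers are counted from the reactant at its lowest located minimum and given in electronic energy, in the gas phase, at B3LYP-D3(BJ)/def2-SVP.

I take the shifts now and the barriers behind them. I start with M06-2X/6-311+G(d,p). Set against B3LYP-D3(BJ)/def2-SVP, M06-2X/6-311+G(d,p)//B3LYP-D3(BJ)/def2-SVP raises the barrier, counted from the reactant at its lowest located minimum, by 2.2 kcal/mol; both barriers are in electronic energy in the gas phase. Next I take M06-2X/6-31G(d), which carries a different basis set. Set against B3LYP-D3(BJ)/def2-SVP, M06-2X/6-31G(d)//B3LYP-D3(BJ)/def2-SVP raises the barrier, counted from the reactant at its lowest located minimum, by 4.1 kcal/mol; both barriers are in electronic energy in the gas phase. The third level is ωB97X-D/6-311+G(d,p). Set against B3LYP-D3(BJ)/def2-SVP, ωB97X-D/6-311+G(d,p)//B3LYP-D3(BJ)/def2-SVP raises the barrier, counted from the reactant at its lowest located minimum, by 4.4 kcal/mol; both barriers are in electronic energy in the gas phase.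

Now the barriers themselves. The calculation gives a barrier of 57.1 kcal/mol above the reactant at its lowest located minimum, in electronic energy at B3LYP-D3(BJ)/def2-SVP in the gas phase. Then comes a barrier of 59.3 kcal/mol above the reactant at its lowest located minimum, in electronic energy at M06-2X/6-311+G(d,p)//B3LYP-D3(BJ)/def2-SVP in the gas phase. Next stands a barrier of 61.2 kcal/mol above the reactant at its lowest located minimum, in electronic energy at M06-2X/6-31G(d)//B3LYP-D3(BJ)/def2-SVP in the gas phase. The fourth entry is a barrier of 61.5 kcal/mol above the reactant at its lowest located minimum, in electronic energy at ωB97X-D/6-311+G(d,p)//B3LYP-D3(BJ)/def2-SVP in the gas phase.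

One question remains: what lies between the four-membered ring and the two products? I go through the levels in the same order. The computed answer opens with a reaction energy that comes to 20.8 kcal/mol between the separate, relaxed molecules of the two sides, in electronic energy at B3LYP-D3(BJ)/def2-SVP in the gas phase. Then comes a reaction energy that comes to 20.7 kcal/mol between the separate, relaxed molecules of the two sides, in electronic energy at M06-2X/6-311+G(d,p)//B3LYP-D3(BJ)/def2-SVP in the gas phase. Next stands a reaction energy that comes to 24.2 kcal/mol between the separate, relaxed molecules of the two sides, in electronic energy at M06-2X/6-31G(d)//B3LYP-D3(BJ)/def2-SVP in the gas phase. The fourth entry is a reaction energy that comes to 22.5 kcal/mol between the separate, relaxed molecules of the two sides, in electronic energy at ωB97X-D/6-311+G(d,p)//B3LYP-D3(BJ)/def2-SVP in the gas phase.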